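At the reactant end of the path, before any bond has started to change, there are two molecules: the carbodiimide `FC(F)(F)[N:3]=[C:9]=[N:5]C(F)(F)F` and acetic acid `C[C:7](=[O:8])[OH:1]`. The step as drawn runs `FC(F)(F)[N:3]=[C:9]=[N:5]C(F)(F)F.C[C:7](=[O:8])[OH:1]>>C[C:7]([O:8]/[C:9]([NH:3]C(F)(F)F)=[N:5]\C(F)(F)F)=[O:1]`.

The step drawn here, read from left to right, is an addition of a carboxylic acid to a carbodiimide over a ring of six, giving the O-acylisourea.

In the carbodiimide, C9 is the central carbon and carries two double bonds, one to N3 and one to N5; it bears no other group. N3 and N5 each bear a trifluoromethyl group. The two nitrogens are alike as drawn, and the labels alone tell them apart. In the acid, C7 is the carboxyl carbon. It bears a methyl group, a double bond to O8 and a single bond to O1, and O1 carries H1, the one hydrogen that moves.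

Three bonds form or break as drawn. O1-H1 breaks. N3-H1 forms, which places the hydrogen on one of the two nitrogens of the carbodiimide. C9-O8 forms, joining the carbonyl oxygen of the acid to the central carbon. The oxygen that bonds to C9 is therefore a different atom from the oxygen that gives up H1.

The two oxygens exchange roles at the carboxyl carbon: C7-O1 rises to a double bond, and O8-C7 drops to a single bond. In the same step N3-C9 drops to a single bond. N5 remains double-bonded to C9 as drawn and carries no hydrogen.

In the product, C9 has three bonded neighbours: O8, N3 and N5. N3 bears the former H1 and its trifluoromethyl group, N5 bears its trifluoromethyl group, and O8 links C9 to C7, which keeps its methyl group and now holds O1 as its carbonyl oxygen.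

A drawing of the two ends fixes which bonds change and says nothing of how far each has come at any point between them. How far, then, have N3-H1, C9-O8 and O1-H1 come at the saddle point of the path between these two ends?

Energies are electronic, at B3LYP-D3(BJ)/def2-SVP in the gas phase, counted from the complex of the two partners; how far a bond has come means the share made of its change in Wiberg bond order between the path's two ends. The step has a barrier of 9.7 kcal/mol and a reaction energy of -14.6 kcal/mol. At the saddle point N3-H1 measures 1.56 Å (bond order 0.22), C9-O8 measures 1.84 Å (bond order 0.41) and O1-H1 measures 1.04 Å (bond order 0.62).

28%: so far, on the mean, the three forming and breaking bonds have come at the saddle point; over 47 steps of the class, computed alike, the median is 48%, and the middle eight tenths run from 43% to 51%: this step lies under the lower end of that span. Up to a reaction energy of -5.9 kcal/mol, their median, these steps make up the more downhill half, with saddle points at a median of 47%; the other half at 50%: in this class the bonds have come less far at the saddle points of the more downhill steps; this step is of the more downhill half. Three classes computed alike, in the order of their median reaction energies, each with that median and with the median of how far the bonds have come at its saddle points: 207 steps of the kind a 1,3-dipolar cycloaddition of a nitrile ylide to an alkyne: -86.8 kcal/mol, 19%; 64 steps of the kind a 1,3-dipolar cycloaddition of a diazo compound to a thiocarbonyl group: -21.1 kcal/mol, 32%; this step's own class, 47 steps: -5.9 kcal/mol, 48%. On a next step of this step's class allow for 5 points to either side of the class's median: eight of ten or more of its steps lie within that; less far the more downhill that next step is.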